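`CC(=O)[C:9](C)=[N+:2]=[N-:8].C1CC1[N:5]=[CH2:4]`

We begin with the ring: five atoms, C9, N2, N8, N5 and C4, taken in that order round the board, with C4 joined back to C9 once the step is done. Here is the reaction as drawn, with those labels on the atoms: `CC(=O)[C:9](C)=[N+:2]=[N-:8].C1CC1[N:5]=[CH2:4]>>CC(=O)[C@:9]1(C)[N:2]=[N:8][N:5](C2CC2)[CH2:4]1`.

As drawn, from left to right, this step is a 1,3-dipolar cycloaddition of a diazo compound to an imine.

Let us read the two partners. On the left of the board stands `CC(=O)[C:9](C)=[N+:2]=[N-:8]`: C9 carries a methyl group and a carbonyl group, and it is double-bonded to N2, which bears a formal positive charge, while N8 sits at the end of the chain with a formal negative charge. Next to it stands `[CH2:4]=[N:5]C1CC1`: C4 is a methylene end, double-bonded to N5, and N5 carries a cyclopropyl ring. Two bonds form, C9-C4 and N8-N5. C9-N2 drops to a single bond, and C4-N5 drops to a single bond. The product, `CC(=O)[C@@:9]1(C)[CH2:4][N:5](C2CC2)[N:8]=[N:2]1`, holds a ring of five atoms, and the methyl group and the carbonyl group are still on C9.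

We are about to walk along the path, and two conventions go up in the corner of the board. Energies are given in electronic energy at B3LYP-D3(BJ)/def2-SVP in the gas phase and a barrier is counted from the complex of the two partners, unless something else is named. By bond order is meant the Wiberg bond order in the IAO basis.

We keep our eyes on two pairs of atoms, C9 with C4 and N8 with N5. Where do those atoms stand near the start of the stretch in which the bonds change? Once 4% of the stretch of the path in which the bonds change lies behind, the electronic energy at B3LYP-D3(BJ)/def2-SVP in the gas phase has come to 12.6 kcal/mol above the complex of the two partners; C9-C4 measures 2.52 Å (bond order 0.07), N8-N5 measures 2.51 Å (0.05).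

Where does the transition state lie? The transition state is reached at 42% of the stretch of the path in which the bonds change. How far have the bond changes come there? Judged by how far the bond changes have come, the transition state is early. The shape there is s-trans: the non-reacting carbonyl group on C9 has its oxygen on the side of its bond to C9 away from the double bond C9-N2.

How high is this saddle point? The calculation gives a 25.6 kcal/mol barrier in electronic energy above the complex of the two partners at B3LYP-D3(BJ)/def2-SVP in the gas phase. Beside it we write a 25.8 kcal/mol barrier in electronic energy above the complex of the two partners at ωB97M-V/def2-TZVP//B3LYP-D3(BJ)/def2-SVP in the gas phase. Along the path the bonds change in one stage.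

And on the product side of the saddle point, what do C9-C4 and N8-N5 look like? Once 74% of the stretch of the path in which the bonds change lies behind, the electronic energy at B3LYP-D3(BJ)/def2-SVP in the gas phase has come to 10.8 kcal/mol above the complex of the two partners; C9-C4 measures 1.62 Å (bond order 0.90), N8-N5 measures 1.81 Å (0.73).

At 74% of that stretch the path is not yet at its end: the energy there lies 22.1 kcal/mol above the minimum at the product end of the path. For the whole step we write down a -11.3 kcal/mol reaction energy in electronic energy between the minima at the two ends of the path at B3LYP-D3(BJ)/def2-SVP in the gas phase.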